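`CC(C)[CH:8]=[C:6]=O.CC(C)[CH:9]=[O:1]`

Which bonds have to be made, and which have to give up bond order, among C8, C6, C9 and O1 in `CC(C)[CH:8]=[C:6]=O.CC(C)[CH:9]=[O:1]>>CC(C)[C@@H:8]1[C:6](=O)[O:1][C@H:9]1C(C)C`? As drawn, from left to right, this step is a [2+2] cycloaddition of a ketene with a carbonyl compound to a beta-lactone.

Start with the left-hand molecule, `CC(C)[CH:8]=[C:6]=O`. What does it consist of at its reacting end? A chain of three atoms: C8 is double-bonded to C6, and C6 is double-bonded to an oxygen that carries no label. C6 has no hydrogen and no substituent, as its two double bonds use all four of its valences. C8 bears one hydrogen and one isopropyl group.

Now take the partner, `CC(C)[CH:9]=[O:1]`. It is an aldehyde: C9 is double-bonded to O1 and bears one hydrogen and one isopropyl group. You find the same pair of substituents on C8 and on C9.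

Which atoms take part? C8 and C6 from the ketene, C9 and O1 from the aldehyde. Two bonds form: C8-C9, between the two carbons that bear the isopropyl groups, and C6-O1, between the central ketene carbon and the aldehyde oxygen. Two other bonds change their order: C8-C6 drops to a single bond, and C9-O1 drops to a single bond. The double bond from C6 to the unlabelled oxygen stands in the drawing on both sides.

What do you get? A four-membered ring of C8, C6, O1 and C9, new in the product, with C6 as its carbonyl carbon. C8 and C9 are now stereocentres, each with its hydrogen and its isopropyl group, and the product is drawn with one defined configuration at each.

Counted from the separated molecules; in this class two molecules meet at the saddle point; all at B3LYP-D3(BJ)/def2-SVP, geometries and harmonic frequencies too, as ideal gases at 298.15 K and 1 atm each.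

A Gibbs free energy of activation adds to the electronic barrier the changes in zero-point energy, thermal enthalpy and, times minus the temperature, entropy.

In electronic energy 18.8 kcal/mol, in free energy 32.8 kcal/mol: this reaction's correction comes to +14.0 kcal/mol.

The entropy term alone comes to +12.9 kcal/mol: at the saddle point two molecules move as one unit, and free motion has turned into vibration.

Over 380 counted reactions of the class: a median of +14.2 kcal/mol, +13.6 kcal/mol to +15.1 kcal/mol for four in five; here it lies inside that range.

Among these reactions a correction of +14.2 kcal/mol brought the electronic barrier to the one in free energy, within a margin of 0.9 kcal/mol, in at least four cases in five.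

For this reaction the sum is 33.0 kcal/mol, the computed barrier 32.8 kcal/mol: a gap of 0.2 kcal/mol, inside the margin.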